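Read from the drawn structures, the first reactant `Br[C:5](=[CH2:4])[CH:1]=[O:2]` is a four-atom chain running from the methylene carbon C4 through C5 and C1 to the aldehyde oxygen O2. The bromine atom sits on C5, an inner position of that chain. The second reactant `C1[CH:6]=[CH:3]1` is a three-membered ring whose double bond joins C6 and C3, and a single methylene group bridges these two carbons. In the reaction `Br[C:5](=[CH2:4])[CH:1]=[O:2].C1[CH:6]=[CH:3]1>>Br[C:5]1=[CH:1][O:2][C@@H:3]2C[C@@H:6]2[CH2:4]1` two bonds form, C4-C6 and O2-C3. C5-C1 rises to a double bond, and each of C4-C5, C1-O2 and C6-C3 drops to a single bond. The reacting atoms form a ring of six atoms at the transition state. The product keeps the three-membered ring, now fused to a new six-membered ring that contains the oxygen.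

The fork lies in the relative orientation of the two reactants at the transition state, and the bonds that change are the same on both branches. One path is called exo and ends at `BrC1=CO[C@@H]2C[C@@H]2C1`. The other path is called endo and ends at `BrC1=CO[C@H]2C[C@H]2C1`. These two drawn products are mirror images, and each path gives both enantiomers.

What would one expect from the structures alone? The forecaster reasoned that the methylene group of the three-membered ring is compact. It reasoned that the hydrogens of this group could lean toward the developing pi system of the enal in the endo arrangement and gain a weak stabilising contact there. The forecaster thought that the exo arrangement would give up this contact with nothing won in return. The bromine on C5 was expected to discriminate little between the two approaches. The forecaster argued that an oxygen terminus should trim the endo advantage somewhat, so that the gap should be clear without being enormous. The forecaster expected that the endo path would have the lower barrier.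

A convention comes before any energy: unless something else is named, an energy here is an electronic energy at ωB97M-V/def2-TZVP on geometries from B3LYP-D3(BJ)/def2-SVP in the gas phase, and a barrier is counted from the separated molecules. On the ordering of the two barriers, the blind forecast that the endo path would have the lower barrier holds: the barrier in electronic energy above the separated molecules at ωB97M-V/def2-TZVP//B3LYP-D3(BJ)/def2-SVP in the gas phase on the endo path, 10.9 kcal/mol, is lower than that on the exo path, 14.9 kcal/mol. The blind forecast of 2.5 kcal/mol for the gap by which the endo path would lie below the other, both barriers taken in electronic energy above the separated molecules at ωB97M-V/def2-TZVP//B3LYP-D3(BJ)/def2-SVP in the gas phase, came out 1.5 kcal/mol too small, which counts as a hit.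

Set side by side from the common zero, the barrier in electronic energy above the separated molecules at ωB97M-V/def2-TZVP//B3LYP-D3(BJ)/def2-SVP in the gas phase of the endo path lies 4.0 kcal/mol below that of the exo path. Within this comparison, the endo path is favoured over the exo path, of the paths computed.

The next question is what separates the two saddle points. For the bond and charge analysis, the charges are IAO charges and the bond orders are of Wiberg's kind, in the IAO basis, at B3LYP-D3(BJ)/def2-SVP. Regarding position along the path, the transition state is early in both paths. As to the two forming bonds, at the exo transition state, C4-C6 is further along than O2-C3, and likewise C4-C6 is further along than O2-C3 at the endo transition state. Across several descriptors, the two paths are about the same in the C4-C6 distance, the O2-C3 distance, the charge on O2, the charge on C6 and the charge on C3, all at the transition state. The methylene terminus of the enal is treated separately: the analysis assigns C4 with a charge of -0.20 e at the exo transition state and C4 with a charge of -0.22 e at the endo transition state.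

The product side is the remaining place to look. According to the calculation, the reaction energy in electronic energy between the separate, relaxed molecules of the two sides at ωB97M-V/def2-TZVP//B3LYP-D3(BJ)/def2-SVP in the gas phase on the exo path, -56.7 kcal/mol, and that on the endo path, -56.7 kcal/mol, are about the same.

A last check concerns the level used for the geometries themselves, where the barrier in electronic energy above the separated molecules at B3LYP-D3(BJ)/def2-SVP in the gas phase on the endo path, 4.4 kcal/mol, is lower than that on the exo path, 8.0 kcal/mol.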